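`CCO[C:2]([CH2:3][O:4][CH:1]=[CH2:9])=[CH2:8]`

Six atoms carry every change in this step: C1, O4, C3, C2, C8 and C9. In the reactant `CCO[C:2]([CH2:3][O:4][CH:1]=[CH2:9])=[CH2:8]` they stand in an open chain. C9 is doubly bonded to C1, C1 is joined to O4, O4 to the methylene carbon C3, C3 to C2, and C2 is doubly bonded to C8. C2 also holds the ethoxy group, which takes no part in the bond changes.

What has to happen to reach `CCO[C:2](=[CH2:3])[CH2:8][CH2:9][CH:1]=[O:4]`? The two chain ends meet, and C9-C8 forms. In the middle of the chain, O4-C3 breaks. C1-O4 rises to a double bond and gives the aldehyde group, while C9-C1 drops to a single bond. C3-C2 rises to a double bond, while C2-C8 drops to a single bond. The ethoxy-bearing carbon is thus part of a carbon-carbon double bond on both sides of the step, with C8 as its partner on one side and C3 on the other.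

What shape does the saddle point take? There the reacting atoms form a ring of six atoms, and the calculation finds it as a chair.

How are the energies counted? In what comes next, the level is B3LYP-D3(BJ)/def2-SVP in the gas phase and the energies are given in electronic energy, unless something else is named; a barrier is counted from the reactant at its lowest located minimum.

How high is the barrier, and what number does each of the other levels assign to it? For this rearrangement, the barrier in electronic energy above the reactant at its lowest located minimum in the gas phase, always with the saddle point and the minima on both sides as optimised at B3LYP-D3(BJ)/def2-SVP, comes to 31.4 kcal/mol at B3LYP-D3(BJ)/def2-SVP, 29.1 kcal/mol at B3LYP-D3(BJ)/6-31G(d) and 38.0 kcal/mol at ωB97X-D/def2-TZVP.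

What does the step give back once the aldehyde has formed? With the geometry's own level the computed result is a reaction energy of -19.1 kcal/mol in electronic energy between the separate, relaxed molecules of the two sides at B3LYP-D3(BJ)/def2-SVP in the gas phase. The other basis set with the same functional yields a reaction energy of -20.2 kcal/mol in electronic energy between the separate, relaxed molecules of the two sides at B3LYP-D3(BJ)/6-31G(d)//B3LYP-D3(BJ)/def2-SVP in the gas phase. The remaining level yields a reaction energy of -19.5 kcal/mol in electronic energy between the separate, relaxed molecules of the two sides at ωB97X-D/def2-TZVP//B3LYP-D3(BJ)/def2-SVP in the gas phase.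

How far does each barrier stand from that of the geometry's own level? As for the change of basis set alone, going from B3LYP-D3(BJ)/def2-SVP to B3LYP-D3(BJ)/6-31G(d)//B3LYP-D3(BJ)/def2-SVP, in electronic energy in the gas phase, lowers the barrier, counted from the reactant at its lowest located minimum, by 2.4 kcal/mol. As for the remaining level, going from B3LYP-D3(BJ)/def2-SVP to ωB97X-D/def2-TZVP//B3LYP-D3(BJ)/def2-SVP, in electronic energy in the gas phase, raises the barrier, counted from the reactant at its lowest located minimum, by 6.6 kcal/mol.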